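`CCC(=O)[C:7]1=[CH:5][O:4][C:2]1(C)C`

I start with the one thing that differs. The group on C7 is propanoyl in one reactant and oxazol-2-yl in the other. Everything else stays as it is. I write both steps out. The propanoyl member: `CCC(=O)[C:7]1=[CH:5][O:4][C:2]1(C)C>>CCC(=O)[C:7]([CH:5]=[O:4])=[C:2](C)C`. The oxazol-2-yl member: `C[C:2]1(C)[O:4][CH:5]=[C:7]1c1ncco1>>C[C:2](C)=[C:7](c1ncco1)[CH:5]=[O:4]`.

The reactant carries a four-membered ring. I walk round it: C2, O4, C5, C7. As drawn, one bond breaks, O4-C2. Then C7-C2 rises to a double bond, O4-C5 rises to a double bond, and C5-C7 drops to a single bond. The ring opens, and C5 ends as an aldehyde carbon.

Now I place the change. C7 keeps both of its ring neighbours, and its double bond moves from C5 to C2. So the group stands on an atom that loses no bond, one atom away from C2, an end of the breaking bond.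

That leaves three questions. What does the swap do to the barrier? How long is O4-C2 at each saddle point? Where does each step end?

The barrier comes first, and I fix my terms: here the level is ωB97M-V/def2-TZVP//B3LYP-D3(BJ)/def2-SVP in the gas phase, energies are told in electronic energy and a barrier is measured from the reactant at its lowest located minimum, save where something else is named. Across the pair, from the propanoyl member to the oxazol-2-yl member the barrier in electronic energy above the reactant at its lowest located minimum at ωB97M-V/def2-TZVP//B3LYP-D3(BJ)/def2-SVP in the gas phase goes up by 2.5 kcal/mol, from 23.5 kcal/mol to 26.0 kcal/mol.

Now the saddle points. The bond to ask about is O4-C2. It is the one that breaks, and C2 sits beside the carbon that bears the group. In the optimised structures, O4-C2 at the transition state of the propanoyl member, 2.13 Å, and that bond at the transition state of the oxazol-2-yl member, 2.11 Å, are about the same.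

Next comes position on the path. For the bonds, the bond orders are of Wiberg's kind, in the IAO basis, at B3LYP-D3(BJ)/def2-SVP. In the calculation, the transition state is late in both members.

I move on to the end of the step, each product set against its own reactant. The reaction energy in electronic energy between the reactant and the product, each at its lowest located minimum at ωB97M-V/def2-TZVP//B3LYP-D3(BJ)/def2-SVP in the gas phase for the propanoyl member, -12.9 kcal/mol, is higher than that for the oxazol-2-yl member, -15.3 kcal/mol.

One check remains on the pair of barriers, taken from the level that supplied the geometries. The barrier in electronic energy above the reactant at its lowest located minimum at B3LYP-D3(BJ)/def2-SVP in the gas phase for the oxazol-2-yl member, 22.4 kcal/mol, is higher than that for the propanoyl member, 19.7 kcal/mol.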